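`[CH2:1]=[NH+:5][CH2-:9].C[C:6]#[C:2]c1ccccc1Cl`

Two bonds have to be made, C1-C6 and C9-C2, and no bond has to break: `[CH2:1]=[NH+:5][CH2-:9].C[C:6]#[C:2]c1ccccc1Cl>>C[C:6]1=[C:2](c2ccccc2Cl)[CH2:9][NH:5][CH2:1]1`. I take the left side apart. In `[CH2:1]=[NH+:5][CH2-:9]` three heavy atoms sit in a chain, C1, N5 and C9. C1-N5 is drawn double and N5-C9 single. N5 carries a hydrogen and the formal positive charge. C9 carries the formal negative charge. Both C1 and C9 are methylene ends. The partner is `C[C:6]#[C:2]c1ccccc1Cl`. C6-C2 is drawn triple. C6 bears a methyl group. C2 bears a benzene ring with a chlorine on the ring carbon next to the point of attachment. The step drawn here, read from left to right, is a 1,3-dipolar cycloaddition of an azomethine ylide to an alkyne.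

Now I read the right side. The product `C[C:6]1=[C:2](c2ccccc2Cl)[CH2:9][NH:5][CH2:1]1` holds a ring of five atoms. I walk round it by label: C1, C6, C2, C9, N5, and back to C1. C1-C6 joins one chain end to the methyl-bearing carbon. C9-C2 joins the other chain end to the carbon with the chlorinated ring. C6-C2 is drawn double there. C1-N5 drops to a single bond. N5 keeps its hydrogen and has no formal charge. That settles the drawing. What it leaves open is the path between the two sides.

I fix two conventions for that path. Unless something else is named, an energy here is an electronic energy at B3LYP-D3(BJ)/def2-SVP in the gas phase and a barrier is counted from the complex of the two partners. By bond order is meant the Wiberg bond order in the IAO basis, by charge the IAO charge.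

I look at C1 and C6, then at C9 and C2. 1% into the stretch of the path in which the bonds change, the electronic energy at B3LYP-D3(BJ)/def2-SVP in the gas phase stands at 5.5 kcal/mol above the complex of the two partners; C1-C6 is 2.83 Å long (bond order 0.06), C9-C2 is 2.90 Å long (0.04).

Where does the transition state lie? The transition state lies at 29% of the stretch of the path in which the bonds change.

How high is the barrier there? The calculation finds a barrier of 7.8 kcal/mol at B3LYP-D3(BJ)/def2-SVP in the gas phase, in electronic energy, above the complex of the two partners. On the same geometry I also get a barrier of 8.2 kcal/mol at ωB97M-V/def2-TZVP//B3LYP-D3(BJ)/def2-SVP in the gas phase, in electronic energy, above the complex of the two partners.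

How far have the two forming bonds come at that point? At the transition state the two forming bonds stand, on average, at 19% of their change in bond order; under 40% counts as early and over 60% as late, so it is early; the per cent of the stretch measures something else, the place on the way. Along the path the bonds change in one stage.

I return to C1-C6 and C9-C2. 99% into the stretch of the path in which the bonds change, the electronic energy at B3LYP-D3(BJ)/def2-SVP in the gas phase stands at 52.1 kcal/mol below the complex of the two partners; C1-C6 is 1.56 Å long (bond order 0.97), C9-C2 is 1.65 Å long (0.91). The point at 99% of that stretch is not the path's end: its energy stands 18.0 kcal/mol above the minimum at the product end of the path. The step carries a -70.1 kcal/mol reaction energy at B3LYP-D3(BJ)/def2-SVP in the gas phase, in electronic energy, between the minima at the two ends of the path.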